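Two bonds have to be made in `C/[CH:3]=[N+:6](/C)[O-:1].C1CC[C:4](=[S:2])CC1>>C[C@H:3]1[N:6](C)[O:1][C:4]2(CCCCC2)[S:2]1`: C3-S2 and O1-C4. The step drawn here, read from left to right, is a 1,3-dipolar cycloaddition of a nitrone to a thiocarbonyl group. C3-N6 drops to a single bond, and S2-C4 drops to a single bond. On the left stands the nitrone `C/[CH:3]=[N+:6](/C)[O-:1]`, an open-chain molecule in which N6 carries the formal positive charge and O1 the formal negative charge. C3 bears a methyl group and a hydrogen, N6 bears a methyl group, and the two methyl groups lie trans across C3-N6 as drawn. Its partner is cyclohexanethione `C1CC[C:4](=[S:2])CC1`, in which S2 is terminal and joined only to C4. C4 is a member of a six-membered carbocycle, with a methylene group on each side. On the right stands the single product `C[C@H:3]1[N:6](C)[O:1][C:4]2(CCCCC2)[S:2]1`, which carries no formal charges. O1, N6, C3, S2 and C4 make up a new ring of five atoms, in which oxygen and nitrogen are neighbours and sulfur lies between the two carbons. C4 is now a spiro centre, shared by this ring and the carbocycle and bonded to both O1 and S2. C3 is now a stereocentre, drawn in one configuration. Throughout this class two molecules become one; the level is B3LYP-D3(BJ)/def2-SVP in the gas phase, for geometries and harmonic frequencies too; for both reaction energies the reactant side's energy is taken off the product side's: a difference between the separate, relaxed molecules of the two sides; each species counts as an ideal gas at 1 atm, 298.15 K. This step's reaction energy is -27.6 kcal/mol in electronic energy and -9.8 kcal/mol in free energy: a correction of +17.8 kcal/mol. By itself the entropy term is +15.8 kcal/mol: of two molecules' translation and rotation only one molecule's is left in the product; the remaining +2.0 kcal/mol of the correction comes from zero-point energy and thermal enthalpy. Over all 22,021 computed steps in which two molecules become one, whatever their class, none larger than 28 non-hydrogen atoms, the corrections centre on a median of +18.1 kcal/mol, with four in five between +16.1 kcal/mol and +19.7 kcal/mol; where no class is known, add 18.1 kcal/mol to the electronic reaction energy and keep a margin of 2.0 kcal/mol. That margin comes from the classes counted, most of them cycloadditions, and does not hold for every class: many steps that join two molecules add only about 15 kcal/mol. For the 40 steps counted in this class alone the correction has a median of +16.9 kcal/mol and spans +15.8 kcal/mol to +17.7 kcal/mol in four cases of five; this step lies over that range. On a further step of the class the estimate of the reaction energy in free energy is its electronic reaction energy plus 16.9 kcal/mol, give or take 1.1 kcal/mol, as far as that range reaches from the median; a margin here is on the correction alone, not on the reaction energy's own accuracy. For this step the coarser estimate is -9.5 kcal/mol, the computed value -9.8 kcal/mol: 0.3 kcal/mol away, inside the coarser rule's margin of 2.0 kcal/mol. The class's rule yields -27.6 kcal/mol plus 16.9 kcal/mol, that is -10.7 kcal/mol, and leaves 0.9 kcal/mol to the computed -9.8 kcal/mol: inside the class's margin of 1.1 kcal/mol; here the coarser rule comes nearer; since the class's margin is the longer side of the class's range, a step beyond the end nearer the median can still lie inside that margin.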